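Look first at what sits on the reacting atoms. The diene `Cl[C:9]1=[CH:4][CH:7]=[CH:2]C1` is a five-membered ring with a chlorine on C9, while its other terminus, C2, carries only hydrogen. The alkene partner `O=C/[CH:8]=[CH:3]/C(F)(F)F` has the aldehyde group on C8 and the trifluoromethyl group on C3. Which bonds must change? C9-C8 forms and C2-C3 forms, and the product `O=C[C@@H]1[C@@H](C(F)(F)F)[C@H]2C=C[C@]1(Cl)C2` is a bicycle with a one-carbon bridge. The saddle point studied is the exo one, with the enal s-cis, and the reacting atoms form a ring of six.

What would you say about the climb with no computer at hand? The forecaster reasoned that both groups on the alkene pull electron density out of it, so that it should pair well with the diene. It thought that the ring already fixes the diene in the cis shape, so that reaching the saddle point should cost little. The forecaster judged the chlorine to be mildly withdrawing, and it expected the diene to donate somewhat less readily. For the reaction energy the forecaster argued that two pi bonds become two sigma bonds, and it expected the bicyclic frame and the lost conjugation of the aldehyde to take some of that back.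

Now you need a convention: unless something else is named, an energy here is an electronic energy at ωB97M-V/def2-TZVP on geometries from B3LYP-D3(BJ)/def2-SVP in the gas phase, and a barrier is counted from the separated molecules. For this saddle point the calculation finds a 9.7 kcal/mol barrier in electronic energy above the separated molecules at ωB97M-V/def2-TZVP//B3LYP-D3(BJ)/def2-SVP in the gas phase. On the height of the climb, the blind forecast of 16.0 kcal/mol for the barrier in electronic energy above the separated molecules at ωB97M-V/def2-TZVP//B3LYP-D3(BJ)/def2-SVP in the gas phase was 6.3 kcal/mol too high. The product side shows a reaction energy in electronic energy between the separate, relaxed molecules of the two sides at ωB97M-V/def2-TZVP//B3LYP-D3(BJ)/def2-SVP in the gas phase that comes to -34.1 kcal/mol. The blind forecast of -26.0 kcal/mol for the reaction energy in electronic energy between the separate, relaxed molecules of the two sides at ωB97M-V/def2-TZVP//B3LYP-D3(BJ)/def2-SVP in the gas phase was 8.1 kcal/mol too high.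

Is that the only number you may call the barrier? Walk through the kinds of energy. With vibrations at rest included you get an 11.5 kcal/mol barrier in electronic energy with zero-point energy above the separated molecules at ωB97M-V/def2-TZVP//B3LYP-D3(BJ)/def2-SVP in the gas phase. Next comes a 10.7 kcal/mol barrier in enthalpy above the separated molecules at ωB97M-V/def2-TZVP//B3LYP-D3(BJ)/def2-SVP in the gas phase. The free energy stands as a 25.7 kcal/mol barrier in free energy (harmonic, 1 atm) above the separated molecules at ωB97M-V/def2-TZVP//B3LYP-D3(BJ)/def2-SVP in the gas phase. Treating the low modes differently yields a 26.1 kcal/mol barrier in free energy (low modes after Grimme, 1 atm) above the separated molecules at ωB97M-V/def2-TZVP//B3LYP-D3(BJ)/def2-SVP in the gas phase. The standard state of a free energy for dissolved species is a fixed concentration of one mole per litre for each species, in place of a fixed gas pressure. On that standard state the same saddle point has a 24.2 kcal/mol barrier in free energy (low modes after Grimme, 1 M) above the separated molecules at ωB97M-V/def2-TZVP//B3LYP-D3(BJ)/def2-SVP in the gas phase.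

What do other levels say on the same geometries? Side by side, the barrier in electronic energy above the separated molecules in the gas phase, always with the saddle point and the minima on both sides as optimised at B3LYP-D3(BJ)/def2-SVP, comes to 1.9 kcal/mol at B3LYP-D3(BJ)/def2-SVP, 9.2 kcal/mol at M06-2X/def2-TZVP, 9.5 kcal/mol at ωB97X-D/6-311+G(d,p), 6.4 kcal/mol at ωB97X-D/def2-SVP and 9.7 kcal/mol at ωB97M-V/def2-TZVP. Against the geometry's own level, going from B3LYP-D3(BJ)/def2-SVP to M06-2X/def2-TZVP//B3LYP-D3(BJ)/def2-SVP, in electronic energy in the gas phase, raises the barrier, counted from the separated molecules, by 7.3 kcal/mol. And the medium? In the one continuum, going from the gas phase to the SMD (solvation model based on density) continuum model of toluene at B3LYP-D3(BJ)/def2-SVP, in electronic energy, raises the barrier, counted from the separated molecules, by 1.8 kcal/mol. In the other, going from the gas phase to the SMD (solvation model based on density) continuum model of acetonitrile at B3LYP-D3(BJ)/def2-SVP, in electronic energy, raises the barrier, counted from the separated molecules, by 2.0 kcal/mol.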